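In `CC/[N:8]=[CH:2]/[CH:5]=[CH:6]\[O:9][SiH:3](C)C>>CC[N:8](/[CH:2]=[CH:5]\[CH:6]=[O:9])[SiH:3](C)C` the left side is one open-chain molecule, and the groups on its reacting atoms can be read off the drawing. N8 carries an ethyl group and is joined by a double bond to C2, and that end of the molecule is an imine. O9 carries the dimethylsilyl group and is joined by a single bond to C6, and that end is a silyl enol ether. As drawn, from left to right, this step is a 1,5-shift of a silyl group from oxygen to nitrogen.

The atoms N8, C2, C5, C6 and O9 are linked in a row, and the silicon atom Si3 sits on the O9 end of that row. C2, C5 and C6 each bear one hydrogen and nothing else outside the chain. Si3 bears two methyl groups and one hydrogen beside its bond to O9. Along the chain the drawn bonds alternate: double from N8 to C2, single from C2 to C5, double from C5 to C6, single from C6 to O9. The C5-C6 double bond is drawn with C2 and O9 on the same side. No atom carries a formal charge, and neither molecule as drawn holds a ring.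

Six bonds change in this step. The N8-Si3 bond forms and the O9-Si3 bond breaks. The other four stay in place and change their order: C2-C5 rises to a double bond, C6-O9 rises to a double bond, N8-C2 drops to a single bond, and C5-C6 drops to a single bond.

What is new in the product is an aldehyde at C6 and a nitrogen with three single bonds, to the ethyl group, to C2 and to Si3. The new C2-C5 double bond is drawn with N8 and C6 on the same side. Si3 keeps its two methyl groups and its hydrogen.

Counted from the reactant at its lowest located minimum; in this class one molecule passes through the saddle point; all at B3LYP-D3(BJ)/def2-SVP, geometries and harmonic frequencies too, as an ideal gas at 298.15 K and 1 atm. The Gibbs free energy of activation is the electronic barrier plus the changes in zero-point energy and thermal enthalpy, plus the entropy term, which is minus the temperature times the change in entropy. In electronic energy 3.5 kcal/mol, in free energy 6.1 kcal/mol: this reaction's correction comes to +2.6 kcal/mol. One molecule keeps its translation and nearly all its rotation: the entropy term alone comes to +2.9 kcal/mol. In the 46 reactions counted for this class the median correction is +2.3 kcal/mol, four in five from +1.7 kcal/mol to +3.6 kcal/mol; here it lies inside that range. Adding 2.3 kcal/mol to the electronic barrier of each of these reactions gave the one in free energy to within 1.3 kcal/mol in at least four cases in five: the margin to keep. Here: 5.8 kcal/mol by the sum, 6.1 kcal/mol by the calculation: 0.3 kcal/mol apart, inside the margin.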